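Bonds, ring skeleton and substituents stay the same on both sides of the step, and start and end are drawn alike: `c1ccccc1-c1[o:10][c:8]2[c:1](-[c:7]3[c:6]([OH:2])cc4c([cH:3]3)ccc(o4)=O)[c:4](cc(c2c(c1)=O)O)[OH:5]`. The moving part is C1-C7, the bond that joins a coumarin ring to the fused benzene ring of a flavone. The motion is the passage of two joined aromatic rings through a common plane. Around C1-C7, C8 belongs to a fused ring, C4 bears a hydroxy group, C3 bears a hydrogen and C6 bears a hydroxy group. Both geometries and energies come from a neural network potential named OrbMol v2.

The forecaster, given only the drawing and the motion, reasoned that the passage through the plane would pair the ortho groups off, the oxygen on C4 pressing against H3 and the hydroxy group on C6 meeting O10. Oxygen substituents seemed small to the forecaster, and hydroxyl hydrogens able to swing away, which made this crowding look much milder than with methyl or halogen groups in the same places. H2 was thought able to point at O10 in the flat form, turning a pure repulsion between oxygens into something roughly neutral, although the short contact still had to force angle widening at C1 and C7. The contact of the C4 oxygen with H3 was judged real but modest, with some bending of the exocyclic bond. Loss of the hydrogen bond enjoyed by the twisted minimum was counted as a small added cost, and regained conjugation as a partial refund. The barrier was therefore placed at a moderate height, above that of a biaryl with fewer ortho groups and well short of a locked axis. For the start, conjugation and a hydroxyl contact across the rings were taken to hold the twist short of perpendicular, with the rings still well turned.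

At the saddle point C4 faces C3 and C8 faces C6. At the saddle point the twist of one ring against the other comes to 3°; it is about 70° before the turn and about 70° after the turn. The forecast of 60° for the twist at the start was about 10° too narrow. At the saddle point the dihedral angle C4-C1-C7-C6 comes to 180°. Where C4 passes C3, O5···H3 closes to 1.87 Å at the transition state. H2···O10 reads 1.6 Å at the transition state, against 2.8 Å before the turn and 2.8 Å after the turn. The angle C1-C7-C3 is 122° before the turn, 118° at the saddle and 122° after the turn. C1-C7 reads 1.53 Å at the transition state, against 1.49 Å before the turn and 1.49 Å after the turn. The potential approximates ωB97M-V in def2-TZVPD. The energy profile follows the same path from start to end. Gas-phase electronic energy is meant, measured from the starting form. The turn meets a barrier of 24.1 kcal/mol. The path was traced from a single initial conformer. On the barrier the forecaster named 10.5 kcal/mol, which is 13.6 kcal/mol too low. The end minus the start comes to 0.4 kcal/mol, and the two count as level. Only this passage was computed, not the one that brings C4 past C6.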